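Start with what is drawn. The diazo compound `CC(=O)[CH:4]=[N+:6]=[N-:5]` carries an acetyl group on C4, and C4 keeps one hydrogen as well. N6 stands in the middle of the chain of three reacting atoms, and N5 at its end carries nothing at all. The alkyne `CC(C)C[C:3]#[CH:9]` has an isobutyl chain on C3 and a plain hydrogen on C9. Each molecule therefore brings one end with a group on it and one end without, and a chemist sees at once that the two can be lined up in two ways.

Both ways close a ring of five atoms, and on both of them C4-N6 drops to a single bond. The triple bond of the alkyne is drawn as a double bond in the ring. The fork lies in which ends meet. The substituted carbon at nitrogen path is drawn as `CC(=O)[CH:4]=[N+:6]=[N-:5].CC(C)C[C:3]#[CH:9]>>CC(=O)[C@@H:4]1[N:6]=[N:5][C:3](CC(C)C)=[CH:9]1`. Here C4-C9 forms and N5-C3 forms. In that ring C9 stands between C4 and C3, and the acetyl group and the isobutyl chain sit on atoms that are not neighbours. The substituted carbon at carbon path is drawn as `CC(=O)[CH:4]=[N+:6]=[N-:5].CC(C)C[C:3]#[CH:9]>>CC(=O)[C@@H:4]1[N:6]=[N:5][CH:9]=[C:3]1CC(C)C`. Here C4-C3 forms and N5-C9 forms. In that ring C4 and C3 are bonded to each other, and the two groups sit on neighbouring atoms.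

From the structures alone, the forecaster reasoned that the isobutyl chain and the acetyl group would get in each other's way across a new C4-C3 bond. The forecaster thought that C9 should meet C4 with no such trouble, and that the small N5 should take C3 readily. The forecaster thought that C9 might lean slightly toward N5, but it judged that pull to be small. The forecaster expected that the substituted carbon at nitrogen path would have the lower barrier.

Here the level is ωB97M-V/def2-TZVP//B3LYP-D3(BJ)/def2-SVP in the gas phase, energies are told in electronic energy and a barrier is measured from the separated molecules, save where something else is named. The blind forecast that the substituted carbon at nitrogen path would have the lower barrier does not hold: the barrier in electronic energy above the separated molecules at ωB97M-V/def2-TZVP//B3LYP-D3(BJ)/def2-SVP in the gas phase on the substituted carbon at carbon path, 18.7 kcal/mol, and that on the substituted carbon at nitrogen path, 18.5 kcal/mol, are about the same.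

Now for the geometry at the top of each path. Charges are IAO charges and bond orders are Wiberg bond orders in the IAO basis, at B3LYP-D3(BJ)/def2-SVP. In the calculation both transition states hold the reacting atoms in a ring of five atoms, and both have the carbonyl group on C4 s-trans. Looking at the two new bonds, the optimised structure has lengths of 2.19 Å for C4-C9 and 2.28 Å for N5-C3 at the transition state of the substituted carbon at nitrogen path. Its rival has lengths of 2.28 Å for C4-C3 and 2.17 Å for N5-C9 at the transition state of the substituted carbon at carbon path. How far has the reaction come at these points? The transition state is early in both paths. Inside one of the two structures the pair of new bonds can be set against each other: at the transition state of the substituted carbon at carbon path, C4-C3 and N5-C9 are about equally far along.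

Back to the energies of the fork. In the calculation, the barrier in electronic energy above the separated molecules at ωB97M-V/def2-TZVP//B3LYP-D3(BJ)/def2-SVP in the gas phase of the substituted carbon at nitrogen path and that of the substituted carbon at carbon path lie 0.2 kcal/mol apart, which counts as about the same. On that comparison, the substituted carbon at nitrogen path and the substituted carbon at carbon path lie too close to name a winner.

What about the two rings once they are closed? Here the reaction energy in electronic energy between the separate, relaxed molecules of the two sides at ωB97M-V/def2-TZVP//B3LYP-D3(BJ)/def2-SVP in the gas phase on the substituted carbon at carbon path, -49.6 kcal/mol, and that on the substituted carbon at nitrogen path, -49.4 kcal/mol, are about the same.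

The atoms at the reacting ends can be read next, beginning with the carbon that bears the acetyl group: the charge on C4 at the transition state of the substituted carbon at carbon path, -0.17 e, and that at the transition state of the substituted carbon at nitrogen path, -0.16 e, are about the same. At the alkyne ends the computed structure has a charge of -0.25 e on C9 at the transition state of the substituted carbon at nitrogen path and a charge of -0.05 e on C3. The same two atoms on the other path carry a charge of -0.25 e on C9 at the transition state of the substituted carbon at carbon path and a charge of -0.03 e on C3.

One more pair of barriers remains for the reader to hold beside the first: the barrier in electronic energy above the separated molecules at B3LYP-D3(BJ)/def2-SVP in the gas phase on the substituted carbon at carbon path, 14.1 kcal/mol, and that on the substituted carbon at nitrogen path, 15.0 kcal/mol, are about the same.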